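The ring of atoms in which the bonds change has five members, and the drawing names them: `[CH:7]#[N+:4][NH-:1].Cc1ccc(S(=O)(=O)[C:5]#[N:9])cc1>>Cc1ccc(S(=O)(=O)[c:5]2[nH:1][n:4][cH:7][n:9]2)cc1`. As drawn, from left to right, this step is a 1,3-dipolar cycloaddition of a nitrile imine to a nitrile. Trust nothing that cannot be read off the labels, so read them in turn. In the left-hand molecule C7 is triple-bonded to N4, N4 carries the positive formal charge, and N1, joined to N4, carries the negative one and a hydrogen. In the right-hand molecule C5 stands between the sulfonyl group and N9, with a triple bond to N9. The sulfonyl group carries a methyl-substituted benzene ring, which stands outside the changing ring and takes no label. The drawing demands two new bonds: C7-N9 forms, N1-C5 forms, and the ring closes through N1, N4, C7, N9 and C5. On the product side C5 keeps the sulfonyl group, and hydrogens stand on N1 and C7.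

A height needs a named reference, and a bond order needs a definition. Barriers are counted from the complex of the two partners; unless something else is named they are given in electronic energy, in the gas phase, at B3LYP-D3(BJ)/def2-SVP. By bond order is meant the Wiberg bond order in the IAO basis. What comes next lies beyond the drawing, so each point must be asked.

Where on the path does the transition state lie? The transition state comes at 32% of the stretch of the path in which the bonds change. What do C7 and N9, and N1 and C5, look like at that spot? 32% into the stretch of the path in which the bonds change, the electronic energy at B3LYP-D3(BJ)/def2-SVP in the gas phase stands at 7.8 kcal/mol above the complex of the two partners; C7-N9 is 2.40 Å long (bond order 0.20), N1-C5 is 2.08 Å long (0.30). How high is the saddle point? The calculation finds a barrier in electronic energy above the complex of the two partners at B3LYP-D3(BJ)/def2-SVP in the gas phase that comes to 7.8 kcal/mol. Beside it stands a barrier in electronic energy above the complex of the two partners at ωB97M-V/def2-TZVP//B3LYP-D3(BJ)/def2-SVP in the gas phase that comes to 8.4 kcal/mol. Can the place on the stretch be taken as a measure of how far the two forming bonds have come? The two forming bonds have made 19% of their change in bond order at the transition state, on average: by that measure (under 40% early, over 60% late) it is early; where it lies on the way, in per cent of the stretch, is another measure. The path runs in one stage.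

The atoms to watch stay the same: C7 and N9, N1 and C5. Do C7-N9 and N1-C5 reach the strength of single bonds on this stretch? 97% into the stretch of the path in which the bonds change, the electronic energy at B3LYP-D3(BJ)/def2-SVP in the gas phase stands at 69.8 kcal/mol below the complex of the two partners; C7-N9 is 1.48 Å long (bond order 1.20), N1-C5 is 1.38 Å long (1.22). The point at 97% of that stretch is not the path's end: its energy stands 13.3 kcal/mol above the minimum at the product end of the path. The path carries a reaction energy of -83.1 kcal/mol in electronic energy between the minima at the two ends of the path at B3LYP-D3(BJ)/def2-SVP in the gas phase.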